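The reaction as drawn is `CC[S-:4].CC[S@+:2](C)[CH3:8]>>CC[S:4][CH3:8].CC[S:2]C`. S4 is a sulfur with a formal negative charge, and its only neighbour is the methylene carbon of an ethyl group. S2 is a sulfur with a formal positive charge that carries three carbon groups: an ethyl group, a methyl group and the methyl carbon C8. C8 itself bears three hydrogens and nothing else. To name the two molecules, partner A is `CC[S-:4]`, which bears S4, and partner B is `CC[S+:2](C)[CH3:8]`, which bears S2 and C8.

What has to change? The bond S4-C8 forms and the bond C8-S2 breaks. The methyl group passes from one sulfur to the other, both formal charges vanish, and the two product molecules have the same constitution, `CCSC`.

Which of the two molecules gives the electrons? The frontier orbitals speak to this: the gap from the HOMO of partner A to the LUMO of partner B at B3LYP-D3(BJ)/ma-def2-SVP (with p functions on hydrogen), 4.5 eV, is smaller than the gap from the HOMO of partner B to the LUMO of partner A at B3LYP-D3(BJ)/ma-def2-SVP (with p functions on hydrogen), 9.9 eV.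

How are the two sulfur atoms placed around C8 at the saddle point? The reference values are a C8-S2 distance of 1.81 Å at the reactant end of the path and an S4-C8 distance of 1.82 Å at the product end of the path. In the optimised transition structure, C8-S2 at the transition state, 2.23 Å, is shorter than S4-C8, 2.57 Å.

How much bonding do these distances carry? For what follows, the bond orders are of Wiberg's kind, in the IAO basis and the charges are IAO charges, at B3LYP-D3(BJ)/ma-def2-SVP (with p functions on hydrogen). The analysis returns an S4-C8 bond order of 0.40 at the transition state and a C8-S2 bond order of 0.54. As a share of the whole change, the two forming and breaking bonds have made 42% of their change in bond order on average.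

Where between the two ends does this structure lie, and does the path pause anywhere? According to the calculation, the saddle point is central, and the path has a single stage.

How does the charge move while the methyl group is in flight? The attacking sulfur goes from -0.84 e on S4 at the reactant end of the path to -0.60 e on S4 at the transition state. The departing sulfur goes from 0.72 e on S2 at the reactant end of the path to 0.39 e on S2 at the transition state.

What does it cost to bring each molecule into the shape it has at the saddle point? Energies are needed now, and the level is ωB97M-V/def2-TZVP//B3LYP-D3(BJ)/ma-def2-SVP (with p functions on hydrogen) in a conductor-like polarizable continuum model of acetonitrile and the energies are given in electronic energy, unless something else is named; a barrier is counted from the separated molecules; the geometries were optimised in that medium too. Splitting the energy of the transition structure into its parts, the 0.1 kcal/mol of electronic energy to distort partner A, the 20.4 kcal/mol of electronic energy to distort partner B and the electronic interaction energy of -12.0 kcal/mol between them add up to the barrier of 8.5 kcal/mol in electronic energy above the separated molecules at B3LYP-D3(BJ)/ma-def2-SVP (with p functions on hydrogen) in a conductor-like polarizable continuum model of acetonitrile.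

How high is the barrier at the reference level? The single-point energies yield a 13.5 kcal/mol barrier in electronic energy above the separated molecules at ωB97M-V/def2-TZVP//B3LYP-D3(BJ)/ma-def2-SVP (with p functions on hydrogen) in a conductor-like polarizable continuum model of acetonitrile.

Where does the step end? The two neutral sulfides are reached with a -30.9 kcal/mol reaction energy in electronic energy between the separate, relaxed molecules of the two sides at ωB97M-V/def2-TZVP//B3LYP-D3(BJ)/ma-def2-SVP (with p functions on hydrogen) in a conductor-like polarizable continuum model of acetonitrile.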